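How far does the barrier of this step shift when one set of geometries goes through two kinds of calculation, and what do I allow for on a next step of the same class?

Good question. Begin with the structures as drawn, and look at which groups sit on the reacting atoms: `C[C:4](=O)[O:3]/[C:1](C)=[N:5]/c1cccc(C#N)c1>>C[C:4](=O)[N:5](c1cccc(C#N)c1)[C:1](C)=[O:3]`. As drawn, from left to right, this step is a Mumm rearrangement.

Take the left side. It is an isoimide, and the reacting atoms form a chain of four: C4, O3, C1, N5. C4 is the carbon of an acetyl group, so it carries a methyl group and a doubly bonded oxygen, and its remaining bond goes to O3. O3 is a bridging oxygen, singly bonded to both C4 and C1. C1 carries a methyl group of its own and is doubly bonded to N5. N5 carries a phenyl ring, and that ring has a cyano group in the meta position relative to N5. The two ends of the chain, C4 and N5, are separated by O3 and C1, and they share no bond on the left side.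

Now read the changes between the two sides. Nothing enters or leaves: both sides hold the same atoms, and the acetyl group passes from O3 to N5. The new bond is N5-C4, and O3-C4 breaks. C1-O3 rises to a double bond, and C1-N5 drops to a single bond. The cyano group, the two methyl groups and the oxygen doubly bonded to C4 keep the bonds they have on the left. The right side is an imide: N5 now bears the phenyl ring and two acetyl groups, and O3 is now the doubly bonded oxygen on C1.

Counted from the reactant at its lowest located minimum: electronic energies, gas phase, geometries from B3LYP-D3(BJ)/def2-SVP throughout. At M06-2X/def2-TZVP this step's barrier is 23.1 kcal/mol, at ωB97M-V/def2-TZVP 20.8 kcal/mol: a move by -2.3 kcal/mol. For that change the class's median is -2.6 kcal/mol over 110 steps computed alike; eight of ten lie between -2.9 kcal/mol and -2.1 kcal/mol; this step lies inside that span. A next step of this class computed alike: its barrier at M06-2X/def2-TZVP plus the class's median, give or take 0.5 kcal/mol, is what to expect at ωB97M-V/def2-TZVP: it held in eight of ten or more of these steps. This step's own sum, 20.5 kcal/mol, misses its barrier at ωB97M-V/def2-TZVP by 0.3 kcal/mol: within the allowance; without the median added the miss is 2.3 kcal/mol; this step is itself among the 110 steps counted.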